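`O=[C:5]1[CH2:9][C@@:1](c2ccccc2)(c2ccc(Cl)cc2)[O:7]1`

The bonds to follow are C9-C5 and C1-O7 in the reaction `O=[C:5]1[CH2:9][C@@:1](c2ccccc2)(c2ccc(Cl)cc2)[O:7]1>>O=[C:5]=[O:7].Clc1ccc([C:1](c2ccccc2)=[CH2:9])cc1`. The step drawn here, read from left to right, is a loss of carbon dioxide from a beta-lactone ([2+2] cycloreversion to an alkene). The reactant `O=[C:5]1[CH2:9][C@@:1](c2ccccc2)(c2ccc(Cl)cc2)[O:7]1` is a four-membered lactone, with the ring sequence C5, C9, C1, O7 closing back on C5. C5 is the carbonyl carbon of that ring: it bears an oxygen outside the ring by a double bond, and it has single bonds to C9 and to the ring oxygen O7. C9 is a methylene carbon with two hydrogens, joined to C5 on one side and to C1 on the other. C1 carries no hydrogen: beyond O7 and C9 it holds a phenyl group and a para-chlorophenyl group, with the chlorine opposite the ring carbon bonded to C1, and it is a stereocentre with one configuration drawn. In this step C9-C5 breaks and C1-O7 breaks, and the reactant comes apart into two molecules. O7-C5 rises to a double bond, and C5 with its two oxygens is the product `O=C=O`. C9-C1 rises to a double bond in the other product `[CH2:9]=[C:1](c1ccccc1)c1ccc(Cl)cc1`, an alkene with C9 as its methylene end. C1 in that alkene bears the two aryl groups on a doubly bonded carbon and is no stereocentre. All barriers rest on electronic energies from B3LYP-D3(BJ)/def2-SVP; the zero of every barrier is the reactant at its lowest located minimum; no structure was relaxed in a solvent model: each such model acts on the gas-phase geometries as they are. The barrier of this step is 27.0 kcal/mol in the gas phase, 23.5 kcal/mol in a conductor-like polarizable continuum model of toluene; that makes a shift of -3.5 kcal/mol. Among the steps counted for the class, 172 in all, the median of the shifts is -2.1 kcal/mol, and -3.5 kcal/mol to -0.3 kcal/mol is the span of eight in ten; this step, itself counted, lies at the lower edge of that span. When a further step of the class is taken up, its barrier in the gas phase less 2.1 kcal/mol stands for the one in the conductor-like model of toluene, plus or minus 1.8 kcal/mol, the span's greatest distance from the median; that margin is on the change of medium alone; more than half of the median shift is margin here (1.8 kcal/mol of 2.1 kcal/mol): the direction carries to a further step, the size much less so. Carried out on this step, the rule gives 27.0 kcal/mol less 2.1 kcal/mol, that is 24.9 kcal/mol; the calculation in the conductor-like model of toluene gives 23.5 kcal/mol, so that 1.4 kcal/mol lies between the two, inside the margin; had nothing been taken off, 3.5 kcal/mol would lie between the two. On the same geometries the more reliable ωB97M-V/def2-TZVP gives this step a gas-phase barrier of 34.6 kcal/mol.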